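`CO[C:7]1=[C:5](OC)[C@@H:1](C2CC2)[C:3]1=O`

I start with the bonds in play: C3-C1, C3-C7, C5-C1 and C7-C5. The reaction as drawn is `CO[C:7]1=[C:5](OC)[C@@H:1](C2CC2)[C:3]1=O>>CO[C:7](/[C:5](OC)=[CH:1]\C1CC1)=[C:3]=O`. C3-C1 breaks. The reactant holds a four-membered ring of carbons, and the product has lost it. C5-C1 rises to a double bond. C7-C5 drops to a single bond. C3-C7 rises to a double bond. That gives C3 two double bonds in the product, one to oxygen and one to C7. I check the substituents next. The methoxy groups stay on C5 and C7. The cyclopropyl group stays on C1, and C1 keeps its hydrogen. C1 is a stereocentre in the reactant and an alkene carbon in the product. The step drawn here, read from left to right, is an electrocyclic ring opening of a cyclobutenone to a vinylketene.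

I have the step, so now I turn to the energy. How high is the saddle point between these two ends? Is one number enough to answer that, or does the answer depend on how I count? I fix my terms before I quote anything: the level is ωB97M-V/def2-TZVP//B3LYP-D3(BJ)/def2-SVP in the gas phase and the energies are given in electronic energy, unless something else is named; a barrier is counted from the reactant at its lowest located minimum. The calculation gives a 34.2 kcal/mol barrier in electronic energy above the reactant at its lowest located minimum at ωB97M-V/def2-TZVP//B3LYP-D3(BJ)/def2-SVP in the gas phase. I take that as my reference number.

Next question: what happens to it when the geometries stay as they are and the method changes? I line the methods up side by side. The barrier in electronic energy above the reactant at its lowest located minimum in the gas phase, always with the saddle point and the minima on both sides as optimised at B3LYP-D3(BJ)/def2-SVP, comes to 30.4 kcal/mol at B3LYP-D3(BJ)/def2-SVP, 34.0 kcal/mol at M06-2X/6-311+G(d,p), 34.9 kcal/mol at M06-2X/6-31G(d), 37.2 kcal/mol at ωB97X-D/def2-SVP and 34.2 kcal/mol at ωB97M-V/def2-TZVP. I also want each shift spelled out, counted from the level that produced the geometries. Three shifts are on my list, and I take them one by one. In electronic energy in the gas phase, the change from B3LYP-D3(BJ)/def2-SVP to M06-2X/6-311+G(d,p)//B3LYP-D3(BJ)/def2-SVP raises the barrier, counted from the reactant at its lowest located minimum, by 3.6 kcal/mol. I move on to the second pairing. In electronic energy in the gas phase, the change from B3LYP-D3(BJ)/def2-SVP to M06-2X/6-31G(d)//B3LYP-D3(BJ)/def2-SVP raises the barrier, counted from the reactant at its lowest located minimum, by 4.6 kcal/mol. Then comes the third pairing. In electronic energy in the gas phase, the change from B3LYP-D3(BJ)/def2-SVP to ωB97X-D/def2-SVP//B3LYP-D3(BJ)/def2-SVP raises the barrier, counted from the reactant at its lowest located minimum, by 6.8 kcal/mol.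

I leave the saddle point there and go to the end of the path. Where does the step lead? The computed step has a reaction energy of 17.7 kcal/mol in electronic energy between the minima at the two ends of the path at B3LYP-D3(BJ)/def2-SVP in the gas phase. The calculation finds a reaction energy of 19.5 kcal/mol in electronic energy between the minima at the two ends of the path at ωB97M-V/def2-TZVP//B3LYP-D3(BJ)/def2-SVP in the gas phase.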